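`C[Si](C)(C)[C@:1]1(C)[CH:7]=[CH:4][O:2]1>>C[Si](C)(C)/[C:1](C)=[CH:7]\[CH:4]=[O:2]`

`C[C@@:1]1(C(F)F)[CH:7]=[CH:4][O:2]1>>C/[C:1](C(F)F)=[CH:7]/[CH:4]=[O:2]`

Each of the two reactions drawn here, read from left to right, is a four-electron ring opening of a 2H-oxete.

The one change between the two structures is the group on C1: a trimethylsilyl group in the trimethylsilyl member, a difluoromethyl group in the difluoromethyl member. Each reactant is a four-membered ring of three carbons and one oxygen, with one carbon-carbon double bond in the ring. C1 is the saturated ring carbon, bonded to O2 and C7, and it also carries a methyl group and the changed group. C7 is double-bonded to C4, and C4 closes the ring to O2. In both reactions O2-C1 breaks and the ring opens. The changed group therefore sits directly on an atom of the breaking bond. C7-C1 rises to a double bond, O2-C4 rises to a double bond, and C4-C7 drops to a single bond. Each product is an open-chain unsaturated aldehyde, with C4 and O2 as the aldehyde group and the methyl group and the changed group on C1.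

Gaps of 1.0 kcal/mol or less are left uncalled; both members' barriers are counted from the reactant at its lowest located minimum; the numbers compared are barriers at B3LYP-D3(BJ)/def2-SVP in the gas phase; both kinds of energy rest on the geometries computed at B3LYP-D3(BJ)/def2-SVP, and the harmonic frequencies are computed there too; the free energies are for 298.15 K, each molecule taken as an ideal gas at 1 atm.

In electronic energy one finds a barrier of 20.1 kcal/mol for the trimethylsilyl member and of 24.8 kcal/mol for the difluoromethyl member; between the two lies a gap of 4.7 kcal/mol, the trimethylsilyl member being the lower.

In free energy the barrier is 18.4 kcal/mol for the trimethylsilyl member and 22.0 kcal/mol for the difluoromethyl member; the trimethylsilyl member's is the lower by 3.6 kcal/mol.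

From electronic energy to free energy the trimethylsilyl member's barrier moves by -1.7 kcal/mol and the difluoromethyl member's by -2.8 kcal/mol: the gap (the difluoromethyl member's barrier less the trimethylsilyl member's) goes from +4.7 kcal/mol to +3.6 kcal/mol and so moves by 1.1 kcal/mol.

For the 368 pairs counted in this class, which 264 reactions make up, the same change of the kind of energy moves a barrier by 1.9 kcal/mol in the median and a pair's gap by 0.4 kcal/mol, sizes without sign; eight of ten gaps move by 1.0 kcal/mol or less; where the gap is called in electronic energy, in 296 pairs, the order holds in free energy in 282, turns in none and is too close to call in 14; this pair is one of those counted.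

Should a further pair of this class come up, what the gap is in electronic energy serves as the estimate in free energy, and 1.0 kcal/mol is what eight of ten keep within; a single barrier is another matter: its median move, 1.9 kcal/mol, is at least twice the gap's, 0.4 kcal/mol; none of these numbers says how accurate the harmonic treatment is.

With 1.1 kcal/mol, the move of this pair's gap lies beyond the 1.0 kcal/mol that eight of ten keep; and the order stands: the lower barrier is the trimethylsilyl member's in electronic energy and in free energy.

How often such an estimate holds was counted on some computed cases of the class; for further cases it may hold less often.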